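Student: How high is the barrier for moving the formyl hydrogen of `[H]/N=C(/NC=O)OC` onto its own oxygen, and what does the transition state look like?

Tutor: Let us begin with how a forecaster who had only the drawings approached it. The forecaster thought at once of a hydrogen hopping from one atom to its direct neighbour inside the formyl group. To the forecaster the methoxy group and the rest of the chain would be spectators. With labels, the step is `[H]/N=C(/N[CH:8]=[O:2])OC>>[H]/N=C(/[NH+]=[C-:8][OH:2])OC`. The drawings tell us what has to happen. C8-H8 breaks. O2-H8 forms. C8, O2 and H8 are the only reacting atoms, so the hydrogen travels around a ring of three atoms, and the product `[H]/N=C(/[NH+]=[C-:8][OH:2])OC` is drawn with a formal negative charge on C8 and a formal positive charge on the neighbouring nitrogen.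

On the barrier, the forecaster reasoned that a shift of this kind should be very costly, because the hydrogen would have to pass through a tight bridged arrangement. It reasoned further that the product would be carbene-like and would lie high above the starting amide. The forecaster assumed that the nitrogen next to C8 would help the developing carbene centre, but that this help would be weakened because the same nitrogen is shared with the neighbouring imine carbon. The barrier was therefore expected to stay large.

On the geometry, the forecaster argued that a hydrogen bridging two atoms that are themselves directly bonded would be held close to both, so that the two partial bonds should come out with nearly equal lengths. On the character of the saddle point, the forecaster judged that a product lying so high should pull the transition state toward itself, and it guessed a late one.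

Now to the calculation, geometry first. As for the course of the reaction, the path has a single stage. The starting structure has C8-H8 measuring 1.11 Å at the reactant end of the path. The saddle point shows O2-H8 at 1.21 Å and C8-H8 at 1.24 Å at the transition state. On the other side the calculation gives O2-H8 measuring 0.97 Å at the product end of the path.

To judge how far the bonds have changed we need a convention: charges are IAO charges and bond orders are Wiberg bond orders in the IAO basis. At the saddle point the calculation gives a bond order of 0.52 for C8-H8 at the transition state and a bond order of 0.33 for O2-H8, and for the carbonyl bond it gives a bond order of 1.59 for C8-O2. Expressed as progress, on average the two forming and breaking bonds stand at 38% of their change in bond order. The migrating hydrogen carries a charge of 0.12 e on H8 at the reactant end of the path, and the calculation then gives a charge of 0.36 e on H8 at the transition state.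

For the energies a second convention is needed: barriers are counted from the minimum at the reactant end of the path; unless something else is named they are given in electronic energy, in the gas phase, at B3LYP-D3(BJ)/def2-SVP. The calculation gives an 81.7 kcal/mol barrier in electronic energy above the minimum at the reactant end of the path at B3LYP-D3(BJ)/def2-SVP in the gas phase. Two other functionals were tried on the same geometry: the same saddle point gives a barrier in electronic energy above the minimum at the reactant end of the path in the gas phase of 80.8 kcal/mol at M06-2X/def2-TZVP, 79.2 kcal/mol at ωB97M-V/def2-TZVP and 81.7 kcal/mol at B3LYP-D3(BJ)/def2-SVP. Across the whole step the calculation gives a reaction energy of 46.1 kcal/mol in electronic energy between the minima at the two ends of the path at B3LYP-D3(BJ)/def2-SVP in the gas phase.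

That leaves the guesses, one at a time. On the forming bond, the blind forecast of 1.27 Å for O2-H8 at the transition state came out 0.06 Å too long, which counts as a hit. On the breaking bond, the forecast of 1.23 Å for C8-H8 came out 0.01 Å too short, which counts as a hit. On the energy, the blind forecast of 70.0 kcal/mol for the barrier in electronic energy above the minimum at the reactant end of the path at B3LYP-D3(BJ)/def2-SVP in the gas phase came out 11.7 kcal/mol too low. On the character of the saddle point, the blind forecast that the transition state would be late does not hold: the saddle point is early.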